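Exam question: what does the path of this step look like, bond by bond and in energy: `C[CH2:4][OH:5].CC(=O)OC[C:6](C1CC1)=[O:7]>>C[CH:4]=[O:5].CC(=O)OC[C@@H:6](C1CC1)[OH:7]`?

On the left, C4 carries a methyl group, the hydroxyl oxygen O5 and the hydrogen H4, and O5 carries H5. In the other molecule, C6 is double-bonded to O7 and has two further neighbours: a cyclopropyl ring on one side and, on the other, a methylene group whose oxygen belongs to an acetate ester. On the right, the two hydrogens have moved: H4 ends on C6 and H5 ends on O7. So the bonds H4-C6 and H5-O7 form, and H4-C4 and O5-H5 break. C4-O5 rises to a double bond, and C6-O7 drops to a single bond. As drawn, from left to right, this step is an uncatalysed transfer of two hydrogens from an alcohol to a carbonyl group.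

The forecaster reasoned that a strong carbon-hydrogen bond at C4 must break with no metal or base to polarize either partner. The forecaster judged C6 to be only moderately electrophilic. The forecaster inferred the height of the barrier from these two points. The forecaster pictured H5 already engaged with O7 in the complex. It reasoned that proton motion between two oxygens should be easy, and it expected H5-O7 to change before O5-H5. Both hydrogens should stand roughly midway at the transition state, which would make it central. The forecaster expected a path with one stage because the two transfers should share a single cyclic saddle with no plateau between them.

Now the path itself. Here the level is B3LYP-D3(BJ)/def2-SVP in the gas phase, energies are told in electronic energy and a barrier is measured from the complex of the two partners, save where something else is named. Bond orders are Wiberg bond orders in the IAO basis. Take H4 between C4 and C6 and H5 between O5 and O7: the point at 24% of the stretch of the path in which the bonds change has an electronic energy at B3LYP-D3(BJ)/def2-SVP in the gas phase of 18.9 kcal/mol above the complex of the two partners, with 1.69 Å for H4-C6 (bond order 0.11), 1.52 Å for H5-O7 (0.15), 1.12 Å for H4-C4 (0.82), 0.98 Å for O5-H5 (0.73).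

Where does the transition state lie? The blind forecast that the transition state would be central holds: early or late is judged here by the bond orders: on average the four forming and breaking bonds have come 50% of their way at the transition state (early under 40%, late over 60%), which makes it central; the place on the way, in per cent of the stretch, is a second measure.

How high does it stand? The calculation gives a 36.1 kcal/mol barrier at ωB97M-V/def2-TZVP//B3LYP-D3(BJ)/def2-SVP in the gas phase, in electronic energy, above the complex of the two partners. Beside that barrier stands a 31.4 kcal/mol barrier at B3LYP-D3(BJ)/def2-SVP in the gas phase, in electronic energy, above the complex of the two partners. The blind forecast of 42.0 kcal/mol for the barrier in electronic energy above the complex of the two partners at B3LYP-D3(BJ)/def2-SVP in the gas phase lies 10.6 kcal/mol over the calculated value.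

Do H4-C4 and O5-H5 change together or one after the other? Along the path H4-C4 and O5-H5 change together. And what of H5-O7 against O5-H5? The blind forecast that H5-O7 would change before O5-H5 along the path stays open: the calculation does not settle it. The shape of the path comes next. The forecast that the path would run in one stage holds: the path has a single stage.

At C6 and O7, the atoms that take up H4 and H5, the point at 76% of the stretch of the path in which the bonds change has an electronic energy at B3LYP-D3(BJ)/def2-SVP in the gas phase of 19.0 kcal/mol above the complex of the two partners, with 1.11 Å for H4-C6 (bond order 0.81), 0.99 Å for H5-O7 (0.71), 1.68 Å for H4-C4 (0.11), 1.51 Å for O5-H5 (0.16). At 76% of that stretch the path is not yet at its end: the energy there lies 16.9 kcal/mol above the minimum at the product end of the path. The step carries a 2.1 kcal/mol reaction energy at B3LYP-D3(BJ)/def2-SVP in the gas phase, in electronic energy, between the minima at the two ends of the path.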